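The forecaster had the structures and nothing more. It could see the atoms, the ring and the bonds marked for change. It could not see a single energy, length or bond order. I begin where it began. The step as drawn: `CC(=O)O[C:5]1=[CH:4][N:1](C)[C:2](=[O:7])[C:8]1=O>>CC(=O)O[C:5](/[CH:4]=[N:1]/C)=[C:8]=O.[C-:2]#[O+:7]`.

The step drawn here, read from left to right, is a loss of carbon monoxide from a pyrrole-2,3-dione to an imidoylketene.

Let me read the reactant. The ring has five atoms. N1 carries a methyl group and is joined to C2 and C4. C2 bears O7 as a carbonyl oxygen. C8 is a second carbonyl carbon, bonded to C2 and C5. C5 carries the acetoxy group and is double-bonded to C4. Now the product side. C2 and O7 leave as carbon monoxide, so N1-C2 breaks and C2-C8 breaks. What stays is an open chain. N1-C4 rises to a double bond. C5-C4 drops to a single bond. C8-C5 rises to a double bond, and C8 ends as the ketene carbon.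

What would someone expect from this alone? The forecaster reasoned that losing a neutral carbon fragment through the cleavage of two sigma bonds would be a demanding thermal process. It expected the new carbon-oxygen triple bond to offset that loss only in part. It guessed a value for the barrier from that. The forecaster thought C2-C8 should be weak because it joins two carbonyl carbons. It expected that bond to be the more stretched of the two. The forecaster reasoned that N1-C2 was an amide bond stiffened by the nitrogen lone pair. It expected only a moderate stretch there. The forecaster pictured a central transition state midway between reactant and product.

Now I turn to the calculation. I start with the two bonds in the reactant. The optimised ring has N1-C2 measuring 1.39 Å at the reactant end of the path and C2-C8 measuring 1.57 Å. The path runs in one stage. The transition state has a single imaginary frequency of 155i cm-1. In that structure I read N1-C2 measuring 2.22 Å at the transition state. The forecast of 1.80 Å for N1-C2 was 0.42 Å too short. On the carbon side of C2 I read C2-C8 measuring 2.26 Å. The forecast of 2.10 Å for C2-C8 was 0.16 Å too short. Counted from the reactant, N1-C2 has lengthened more, so the guess that C2-C8 would be the more stretched of the two does not hold. What does the motion at the saddle do? Of the stretching of the two breaking bonds in the imaginary mode, N1-C2 makes up 38%, and of the stretching of the two breaking bonds in the imaginary mode, C2-C8 makes up 62%.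

How high is the climb? I fix the terms first. Unless something else is named, barriers are counted from the minimum at the reactant end of the path and given in free energy (harmonic, 1 M), in the gas phase, at ωB97M-V/def2-TZVP//B3LYP-D3(BJ)/def2-SVP. On the geometries optimised at B3LYP-D3(BJ)/def2-SVP, the saddle point's and those of the minima on both sides, the barrier in free energy (harmonic, 1 M) above the minimum at the reactant end of the path in the gas phase comes to 42.3 kcal/mol at B3LYP-D3(BJ)/def2-SVP, 39.2 kcal/mol at B3LYP-D3(BJ)/6-31G(d), 42.3 kcal/mol at M06-2X/6-31G(d), 42.6 kcal/mol at ωB97X-D/def2-TZVP and 39.2 kcal/mol at ωB97M-V/def2-TZVP. The blind forecast of 40.0 kcal/mol for the barrier in free energy (harmonic, 1 M) above the minimum at the reactant end of the path at ωB97M-V/def2-TZVP//B3LYP-D3(BJ)/def2-SVP in the gas phase was 0.8 kcal/mol too high, which counts as a hit.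

Where does the path end? The step comes with a reaction energy that comes to 24.7 kcal/mol in free energy (harmonic, 1 M) between the minima at the two ends of the path at ωB97M-V/def2-TZVP//B3LYP-D3(BJ)/def2-SVP in the gas phase.

Then the medium, which I keep to two cases. At B3LYP-D3(BJ)/def2-SVP, in electronic energy, the SMD (solvation model based on density) continuum model of toluene in place of the gas phase raises the barrier, counted from the reactant at its lowest located minimum, by 3.9 kcal/mol. At B3LYP-D3(BJ)/def2-SVP, in electronic energy, the SMD (solvation model based on density) continuum model of acetonitrile in place of the gas phase raises the barrier, counted from the reactant at its lowest located minimum, by 5.8 kcal/mol.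

My last question: what does the transition state look like? Again I fix the terms. By bond order is meant the Wiberg bond order in the IAO basis, by charge the IAO charge, at B3LYP-D3(BJ)/def2-SVP. The bond order of N1-C2 at the transition state, 0.23, and that of C2-C8, 0.24, are about the same. Along the chain I find a bond order of 1.77 for N1-C4 at the transition state, a bond order of 1.47 for C8-C5 and a bond order of 1.14 for C5-C4. The departing fragment shows a bond order of 2.39 for C2-O7. For C2 I put two charges side by side, a charge of 0.37 e on C2 at the reactant end of the path and a charge of 0.21 e on C2 at the transition state. I also note a synchronicity of 0.94 at the transition state. N1-C2 has covered 82% of the way to its product bond order at the transition state, and C2-C8 has covered 72% of the way to its product bond order. The two breaking bonds have made 77% of their change in bond order on average. The blind forecast that the transition state would be central does not hold: the transition state is late.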